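Exam question: by what path does the step `[NH:3]=[NH:6].Fc1cc(F)cc([CH:5]=[O:8])c1>>Fc1cc(F)cc([CH2:5][OH:8])c1.[N:3]#[N:6]` run, how high is its barrier, and how do its bonds change along the way?

The step drawn here, read from left to right, is a transfer of two hydrogens from cis-diimide to a carbonyl group.

Answer. The path starts at the reactant end, with the two partners `[NH:3]=[NH:6]` and `Fc1cc(F)cc([CH:5]=[O:8])c1`, each bonded as drawn. In the nitrogen partner, N3 and N6 are joined by a double bond, N3 carries H3 and N6 carries H6. In the aldehyde partner, C5 is joined to O8 by a double bond and also carries a hydrogen of its own and a six-membered ring. The two ring carbons that bear fluorine are each separated by one ring atom from the ring carbon that bears C5, and neither fluorine belongs to the bonds that change.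

The right-hand side of the drawing holds `Fc1cc(F)cc([CH2:5][OH:8])c1` and `[N:3]#[N:6]`. Reading the labels across the arrow, two bonds must form, H3-C5 and H6-O8, and two must break, H3-N3 and N6-H6. H3 thus moves from N3 to C5, and H6 moves from N6 to O8. Each nitrogen gives up its only hydrogen, and N3 and N6 are left joined by a triple bond. C5 and O8 are left joined by a single bond, and O8 now carries the former H6. The drawing leaves three matters open: the height of the barrier, the position of the transition state, and the order of the bond changes.

Two conventions are needed for the numbers. Here by bond order is meant the Wiberg bond order in the IAO basis. Also, unless something else is named, an energy here is an electronic energy at B3LYP-D3(BJ)/def2-SVP in the gas phase, and a barrier is counted from the complex of the two partners.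

The atoms to look at are H3 and H6, each with the two bonds it has in play. 1% into the stretch of the path in which the bonds change, the electronic energy at B3LYP-D3(BJ)/def2-SVP in the gas phase stands at 0.5 kcal/mol above the complex of the two partners; H3-C5 is 1.84 Å long (bond order 0.10), H6-O8 is 1.61 Å long (0.14), H3-N3 is 1.08 Å long (0.80), N6-H6 is 1.08 Å long (0.77).

How high is the barrier on this path? The calculation gives a barrier in electronic energy above the complex of the two partners at B3LYP-D3(BJ)/def2-SVP in the gas phase that comes to 1.5 kcal/mol. Beside it stands a barrier in electronic energy above the complex of the two partners at ωB97M-V/def2-TZVP//B3LYP-D3(BJ)/def2-SVP in the gas phase that comes to 5.6 kcal/mol.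

Where does the transition state lie? The transition state lies at 24% of the stretch of the path in which the bonds change. And how far have the four bonds changed at that point? The four forming and breaking bonds have made 21% of their change in bond order at the transition state, on average: by that measure (under 40% early, over 60% late) it is early; where it lies on the way, in per cent of the stretch, is another measure.

Do the four bonds change together or one after the other? Along the path H6-O8 and H3-C5 change together, and along the path N6-H6 and H3-C5 change together. For the two bonds at H3, H3-C5 reaches half of its change at 39% of the stretch of the path in which the bonds change, and H3-N3 reaches half of its change at 38% of that stretch. For the two bonds at H6, H6-O8 reaches half of its change at 35% of that stretch, and N6-H6 reaches half of its change at 35% of that stretch. The path has a single stage.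

The four bonds H3-C5, H6-O8, H3-N3 and N6-H6 are the ones to read again at the next point. 74% into the stretch of the path in which the bonds change, the electronic energy at B3LYP-D3(BJ)/def2-SVP in the gas phase stands at 41.5 kcal/mol below the complex of the two partners; H3-C5 is 1.10 Å long (bond order 0.86), H6-O8 is 0.97 Å long (0.78), H3-N3 is 1.78 Å long (0.06), N6-H6 is 1.68 Å long (0.10).

At 74% of that stretch the path is not yet at its end: the energy there lies 16.3 kcal/mol above the minimum at the product end of the path. The calculation finds a -57.8 kcal/mol reaction energy in electronic energy between the minima at the two ends of the path at B3LYP-D3(BJ)/def2-SVP in the gas phase. With the geometries unchanged, a better level, ωB97M-V/def2-TZVP, gives this step a reaction energy of -68.0 kcal/mol.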